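`C#C[c:5]1[o:3][cH:2][cH:4][cH:6]1`

What has to be known before a barrier for this step can be quoted? Start with the ring of atoms in which the bonds change: at the saddle point the reacting atoms form a ring of six, made up of C5, O3, C2, C4, H4 and C6.

The reactant `C#C[c:5]1[o:3][cH:2][cH:4][cH:6]1` is a furan that carries an ethynyl group on C5. The product `C#C[C:5](=[O:3])[CH2:6][C:4]#[CH:2]` is an open chain. Reading one drawing against the other, C2-O3 breaks, and with that the furan ring is opened. The hydrogen H4 changes its carbon: C4-H4 breaks and C6-H4 forms, which leaves C6 as a methylene carbon between a ketone and an alkyne. C5-O3 rises to a double bond, and C5-C6 drops to a single bond. In the product C4 and C2 make up a terminal alkyne. The whole step is `C#C[c:5]1[o:3][cH:2][cH:4][cH:6]1>>C#C[C:5](=[O:3])[CH2:6][C:4]#[CH:2]`.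

The saddle point and the minima on both sides of it were optimised at B3LYP-D3(BJ)/def2-SVP; the other levels are single points on those structures. A convention comes before any energy: unless something else is named, an energy here is an electronic energy at B3LYP-D3(BJ)/def2-SVP in the gas phase, and a barrier is counted from the minimum at the reactant end of the path.

How high is the barrier? By how much does the number differ when the energy is taken at another level?

The shifts are told ahead of the barriers. For the first of the other levels, in electronic energy in the gas phase, the change from B3LYP-D3(BJ)/def2-SVP to M06-2X/def2-TZVP//B3LYP-D3(BJ)/def2-SVP moves the barrier, counted from the minimum at the reactant end of the path, by 0.0 kcal/mol, which counts as about the same. For the second, in electronic energy in the gas phase, the change from B3LYP-D3(BJ)/def2-SVP to ωB97M-V/def2-TZVP//B3LYP-D3(BJ)/def2-SVP moves the barrier, counted from the minimum at the reactant end of the path, by 0.9 kcal/mol, which counts as about the same.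

What, then, are the barriers themselves, in the same order of levels? The geometry's own level yields a 90.8 kcal/mol barrier in electronic energy above the minimum at the reactant end of the path at B3LYP-D3(BJ)/def2-SVP in the gas phase. Next comes a 90.8 kcal/mol barrier in electronic energy above the minimum at the reactant end of the path at M06-2X/def2-TZVP//B3LYP-D3(BJ)/def2-SVP in the gas phase. The third level brings a 90.0 kcal/mol barrier in electronic energy above the minimum at the reactant end of the path at ωB97M-V/def2-TZVP//B3LYP-D3(BJ)/def2-SVP in the gas phase.

What does the opening of the ring cost between the two minima? The calculation finds a 40.4 kcal/mol reaction energy in electronic energy between the minima at the two ends of the path at B3LYP-D3(BJ)/def2-SVP in the gas phase. The second level has a 37.5 kcal/mol reaction energy in electronic energy between the minima at the two ends of the path at M06-2X/def2-TZVP//B3LYP-D3(BJ)/def2-SVP in the gas phase. The third entry is a 36.7 kcal/mol reaction energy in electronic energy between the minima at the two ends of the path at ωB97M-V/def2-TZVP//B3LYP-D3(BJ)/def2-SVP in the gas phase.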